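Which bonds change in the step `C[C:6]#[N+:7][N-:1][C:2](c1ccc(Br)cc1)=[O:5]>>C[c:6]1[n:7][n:1][c:2](-c2ccc(Br)cc2)[o:5]1`, and what barrier does it have?

As drawn, from left to right, this step is a ring closure of an N-acyl nitrile imine to a 1,3,4-oxadiazole.

The bond to be made is C6-O5. None has to be broken outright; the three other changes are changes of bond order. C2-O5 drops from a double to a single bond. N1-C2 rises to a double bond. C6-N7, a triple bond as drawn in the reactant, drops to a double bond.

The reactant is an open chain in which the reacting atoms run in the sequence C6, N7, N1, C2, O5. C6 bears a methyl group and is otherwise bonded only to N7. N7 carries a formal positive charge, and its neighbour N1 carries a formal negative charge. N1 bears no hydrogen and is bonded to N7 and to C2. C2 is the carbonyl carbon of the acyl group: it is bonded to N1 and to O5 and bears a para-bromophenyl group. O5 is bonded to C2 alone, and O5 and C6 stand at the two ends of the chain. The bromine sits on the phenyl carbon opposite the one attached to C2. No bond of the methyl group or of the para-bromophenyl group changes.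

In the product, the C6-O5 bond closes a five-membered ring of C6, N7, N1, C2 and O5, and the drawing carries no formal charges. O5 now has two ring neighbours, C2 and C6, while C6 still bears the methyl group and C2 the para-bromophenyl group.

B3LYP-D3(BJ)/def2-SVP, gas phase, for energies, geometries and harmonic frequencies alike; in this class one molecule passes through the saddle point, and both barriers count from the reactant at its lowest located minimum.

Added here is the change in zero-point energy, the energy that a molecule's vibrations keep even at absolute zero.

7.1 kcal/mol in electronic energy, 6.6 kcal/mol with zero-point energy: a correction of -0.5 kcal/mol.

Four in five of 97 counted reactions of the class show a correction from -0.5 kcal/mol to -0.3 kcal/mol, median -0.4 kcal/mol.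

For a further reaction of the class: its electronic barrier less 0.4 kcal/mol, margin 0.1 kcal/mol: enough in at least four of five counted reactions.

7.1 kcal/mol less 0.4 kcal/mol leaves 6.7 kcal/mol; computed: 6.6 kcal/mol; the gap, 0.1 kcal/mol, lies inside the margin.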